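`CC[n:6]1[n:9][c:2](-c2ccc(Cl)cc2)[o:1][c:8]1=O`

Two bonds have to be broken, C2-O1 and N6-C8, and no bond has to be made between atoms that start apart, as the reaction drawn shows: `CC[n:6]1[n:9][c:2](-c2ccc(Cl)cc2)[o:1][c:8]1=O>>CC[N-:6][N+:9]#[C:2]c1ccc(Cl)cc1.O=[C:8]=[O:1]`. As drawn, from left to right, this step is a loss of carbon dioxide from a 1,3,4-oxadiazol-2(3H)-one to a nitrile imine. The reactant `CC[n:6]1[n:9][c:2](-c2ccc(Cl)cc2)[o:1][c:8]1=O` is a neutral five-membered ring of O1, C2, N9, N6 and C8, with its two nitrogen atoms adjacent. C2 stands between O1 and N9 and carries a para-chlorophenyl group. N6 stands between N9 and C8 and carries an ethyl group. C8 is a carbonyl carbon, bonded to O1 and N6 and double-bonded to an oxygen outside the ring. The two breaking bonds lie on either side of the link between O1 and C8, and their loss opens the ring and releases C8 with both its oxygen atoms as one molecule, `O=[C:8]=[O:1]`, in which C8-O1 is drawn as a double bond. The other product, `CC[N-:6][N+:9]#[C:2]c1ccc(Cl)cc1`, is an open chain: C2 bears a triple bond to N9, N9 bears a formal positive charge, and N6 bears a formal negative charge next to it. Barriers from the reactant at its lowest located minimum, in electronic energy, in the gas phase, on geometries optimised at B3LYP-D3(BJ)/def2-SVP. This step's barrier is 59.3 kcal/mol at M06-2X/def2-TZVP and 60.7 kcal/mol at ωB97M-V/def2-TZVP: it moves by +1.4 kcal/mol. The moves of 111 steps computed alike in its class have the median +0.9 kcal/mol; the middle eight tenths reach from +0.5 kcal/mol to +1.5 kcal/mol: this step lies inside that span. Take what M06-2X/def2-TZVP gives for the barrier of a next step computed alike, add the class's median, and the result estimates the ωB97M-V/def2-TZVP barrier within an allowance of 0.6 kcal/mol: among the steps counted the allowance covered eight of ten or more. This step's own barriers, 59.3 kcal/mol at M06-2X/def2-TZVP and 60.7 kcal/mol at ωB97M-V/def2-TZVP, differ by 1.4 kcal/mol; the median puts the sum at 60.2 kcal/mol, a distance of 0.5 kcal/mol: within the allowance. The 111 steps counted include this step.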